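`C[C@H:7]1[CH:8]=[C:1](c2ccc(C#N)cc2)[CH2:2][S:6]1(=O)=O`

A: S6 carries two oxygens and sits in a ring between two carbons. One is C7, which bears a methyl group. The other is C2, a methylene group whose neighbour C1 bears an aryl ring with a cyano group, and C1 is doubly bonded to C8. The step as drawn is `C[C@H:7]1[CH:8]=[C:1](c2ccc(C#N)cc2)[CH2:2][S:6]1(=O)=O>>C/[CH:7]=[CH:8]/[C:1](c1ccc(C#N)cc1)=[CH2:2].O=[S:6]=O`. As drawn, from left to right, this step is a cheletropic loss of sulfur dioxide from a 3-sulfolene to a diene.

B: Which bonds change in the drawing?

A: C7-S6 and C2-S6 break. C8-C1 drops to a single bond, while C7-C8 and C1-C2 each rise to a double bond.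

B: What would one expect from these structures alone?

A: The forecaster reasoned that the step had to pay for two broken carbon-sulfur bonds. It expected new pi bonds and a very stable small molecule in return. The methyl group, it thought, should stabilise partial radical or carbanionic character on its carbon, but the carbanionic part is mistaken, since a methyl group tends to destabilise a carbanion. The aryl group should conjugate with the incipient double bond to C2. Both effects were expected to lower the barrier against the unsubstituted case. The forecaster also expected extra conjugation to stabilise the diene and keep the reaction energy small but positive.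

B: How high is the barrier, and counted from where?

A: Barriers are counted from the reactant at its lowest located minimum; unless something else is named they are given in electronic energy, in the gas phase, at ωB97M-V/def2-TZVP//B3LYP-D3(BJ)/def2-SVP. The calculation arrives at a barrier in electronic energy above the reactant at its lowest located minimum at ωB97M-V/def2-TZVP//B3LYP-D3(BJ)/def2-SVP in the gas phase that comes to 32.1 kcal/mol. The blind forecast of 32.0 kcal/mol for the barrier in electronic energy above the reactant at its lowest located minimum at ωB97M-V/def2-TZVP//B3LYP-D3(BJ)/def2-SVP in the gas phase came out 0.1 kcal/mol too low, which counts as a hit.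

B: Does the minimum at the end of the path give another zero?

A: Counted from there, the path has a barrier in electronic energy above the minimum at the reactant end of the path at ωB97M-V/def2-TZVP//B3LYP-D3(BJ)/def2-SVP in the gas phase that comes to 32.1 kcal/mol.

B: And with the same geometries at other levels?

A: With the saddle point and the minima on both sides kept as optimised at B3LYP-D3(BJ)/def2-SVP, the barrier in electronic energy above the reactant at its lowest located minimum in the gas phase comes to 19.0 kcal/mol at B3LYP-D3(BJ)/def2-SVP, 23.1 kcal/mol at B3LYP-D3(BJ)/def2-TZVP, 30.3 kcal/mol at M06-2X/def2-TZVP, 27.3 kcal/mol at ωB97X-D/6-311+G(d,p) and 32.1 kcal/mol at ωB97M-V/def2-TZVP.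

B: Put those as shifts.

A: Set against B3LYP-D3(BJ)/def2-SVP, B3LYP-D3(BJ)/def2-TZVP//B3LYP-D3(BJ)/def2-SVP raises the barrier, counted from the reactant at its lowest located minimum, by 4.1 kcal/mol, both in electronic energy in the gas phase. Next, set against B3LYP-D3(BJ)/def2-SVP, ωB97X-D/6-311+G(d,p)//B3LYP-D3(BJ)/def2-SVP raises the barrier, counted from the reactant at its lowest located minimum, by 8.3 kcal/mol, both in electronic energy in the gas phase. Then, set against B3LYP-D3(BJ)/def2-SVP, M06-2X/def2-TZVP//B3LYP-D3(BJ)/def2-SVP raises the barrier, counted from the reactant at its lowest located minimum, by 11.3 kcal/mol, both in electronic energy in the gas phase.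

B: What happens with a continuum around the molecule?

A: Going from the gas phase to a conductor-like polarizable continuum model of acetonitrile at B3LYP-D3(BJ)/def2-SVP, in electronic energy, raises the barrier, counted from the reactant at its lowest located minimum, by 1.1 kcal/mol. Likewise, going from the gas phase to the SMD (solvation model based on density) continuum model of acetonitrile at B3LYP-D3(BJ)/def2-SVP, in electronic energy, raises the barrier, counted from the reactant at its lowest located minimum, by 1.2 kcal/mol. For the second solvent, going from the gas phase to a conductor-like polarizable continuum model of toluene at B3LYP-D3(BJ)/def2-SVP, in electronic energy, moves the barrier, counted from the reactant at its lowest located minimum, by 0.6 kcal/mol, which counts as about the same. The other model agrees in form: going from the gas phase to the SMD (solvation model based on density) continuum model of toluene at B3LYP-D3(BJ)/def2-SVP, in electronic energy, moves the barrier, counted from the reactant at its lowest located minimum, by 0.6 kcal/mol, which counts as about the same.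

B: Where does the step lead?

A: The path ends with a reaction energy of 13.1 kcal/mol in electronic energy between the minima at the two ends of the path at ωB97M-V/def2-TZVP//B3LYP-D3(BJ)/def2-SVP in the gas phase. It also has a reaction energy of 1.6 kcal/mol in electronic energy between the minima at the two ends of the path at B3LYP-D3(BJ)/def2-SVP in the gas phase. The step comes to a reaction energy of 17.3 kcal/mol in electronic energy between the separate, relaxed molecules of the two sides at ωB97M-V/def2-TZVP//B3LYP-D3(BJ)/def2-SVP in the gas phase. The blind forecast of 8.0 kcal/mol for the reaction energy in electronic energy between the separate, relaxed molecules of the two sides at ωB97M-V/def2-TZVP//B3LYP-D3(BJ)/def2-SVP in the gas phase came out 9.3 kcal/mol too low.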